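Straight off the drawing of `C[C:7]#[N+:5][CH-:1]/[C:9](C)=[N:3]/c1cccc(F)c1>>C[c:7]1[n:5][cH:1][c:9](C)[n:3]1-c1cccc(F)c1`: C7 carries a methyl group, C9 carries a methyl group, C1 carries one hydrogen, and N3 carries a phenyl ring with a fluorine meta to the nitrogen. N5 carries no group at all. As drawn, from left to right, this step is a ring closure of a C-imidoyl nitrile ylide to an imidazole.

So, the reactant, `C[C:7]#[N+:5][CH-:1]/[C:9](C)=[N:3]/c1cccc(F)c1`. Its reacting atoms make an open chain: C7 at one end, then N5, C1, C9, and N3 at the other end. C7 is triply bonded to N5, and N5 has the formal plus charge. C1, its neighbour, has the formal minus charge. The two charges sit on adjacent atoms, and the molecule is neutral overall. C1 is singly bonded to C9, and C9 is doubly bonded to N3. The chain ends, C7 and N3, are unbonded in the reactant.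

One bond forms: C7-N3, joining the two ends of the chain. No bond breaks. Everything else is a change of order. Taking the Kekulé drawing of the product, C1-C9 rises to a double bond and C9-N3 drops to a single bond, while C7-N5, triple in the reactant, is double there.

The new ring in `C[c:9]1[cH:1][n:5][c:7](C)[n:3]1-c1cccc(F)c1` is a five-membered imidazole. N3 now bears the aryl group and two ring bonds, C7 stands between N3 and N5 with its methyl group, and N5 is a ring nitrogen with no substituent. The formal charges are gone.

On geometries from B3LYP-D3(BJ)/def2-SVP throughout: electronic energies in the gas phase, with barriers from the reactant at its lowest located minimum. 2.6 kcal/mol at B3LYP/def2-SVP, 1.5 kcal/mol at B3LYP-D3(BJ)/def2-SVP: this step's barrier moves by -1.1 kcal/mol between the two. The 40 steps of its class computed alike show -0.9 kcal/mol in the median for that change, eight of ten between -1.3 kcal/mol and 0.0 kcal/mol: this step lies inside that span. What to allow for on a next step of this class computed alike: 0.9 kcal/mol around the barrier at B3LYP/def2-SVP with the class's median added, as in eight of ten or more of these steps. On this step itself 2.6 kcal/mol with the median added gives 1.7 kcal/mol, 0.2 kcal/mol from the 1.5 kcal/mol at B3LYP-D3(BJ)/def2-SVP: within that allowance; taken as it is, the barrier at B3LYP/def2-SVP misses that at B3LYP-D3(BJ)/def2-SVP by 1.1 kcal/mol; this step is itself among the 40 steps counted.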